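Question: for the rearrangement `FC(F)(F)/[CH:2]=[CH:1]/[CH2:9][O:5][CH:7]=[CH2:8]>>FC(F)(F)[C@@H:2]([CH2:8][CH:7]=[O:5])[CH:1]=[CH2:9]`, what does "the barrier" amount to once its kind of energy, level and medium are named?

Read the drawn structures. C2 carries the trifluoromethyl group and is doubly bonded to C1. C1 is joined to the methylene C9, which hangs on O5. On the other side of O5 sits the vinyl unit C7 and C8. In the step C8-C2 forms and O5-C9 breaks. C7-O5 rises to a double bond and C9-C1 rises to a double bond, while C8-C7 drops to a single bond and C1-C2 drops to a single bond. The six reacting atoms form a ring at the transition state, and its shape is a chair. The product `C=C[C@H](CC=O)C(F)(F)F` holds an aldehyde and a terminal vinyl group.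

The forecaster reasoned that the trifluoromethyl group pulls electron density out of the allyl part. It expected C2 to be a somewhat unwilling partner for the new bond, so the barrier should lie a little above that of an unsubstituted parent. For the reaction energy the forecaster argued that trading a carbon-oxygen single bond and a carbon-carbon double bond for a carbon-carbon single bond and a carbonyl group should release energy. It expected the terminal position of the new alkene to reduce that gain slightly.

The convention comes before any energy: barriers are counted from the reactant at its lowest located minimum; unless something else is named they are given in electronic energy, in the gas phase, at ωB97M-V/def2-TZVP//B3LYP-D3(BJ)/def2-SVP. The calculation gives a barrier of 34.9 kcal/mol in electronic energy above the reactant at its lowest located minimum at ωB97M-V/def2-TZVP//B3LYP-D3(BJ)/def2-SVP in the gas phase. On the height of the saddle point, the blind forecast of 32.0 kcal/mol for the barrier in electronic energy above the reactant at its lowest located minimum at ωB97M-V/def2-TZVP//B3LYP-D3(BJ)/def2-SVP in the gas phase came out 2.9 kcal/mol too low. On the balance of the two sides, the blind forecast of -17.0 kcal/mol for the reaction energy in electronic energy between the separate, relaxed molecules of the two sides at ωB97M-V/def2-TZVP//B3LYP-D3(BJ)/def2-SVP in the gas phase came out 0.9 kcal/mol too high, which counts as a hit.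

Now the kind of energy. According to the calculation, going from electronic energy to electronic energy with zero-point energy lowers the barrier, counted from the reactant at its lowest located minimum, by 1.3 kcal/mol. Next, going from electronic energy to enthalpy lowers the barrier, counted from the reactant at its lowest located minimum, by 1.8 kcal/mol. For the free energy the calculation finds that going from electronic energy to free energy (harmonic, 1 atm) moves the barrier, counted from the reactant at its lowest located minimum, by 0.0 kcal/mol, which counts as about the same. The standard state of a free energy for dissolved species is a fixed reference concentration of each species in place of a fixed reference pressure of a gas. With the low modes treated after Grimme and that standard state, the calculation gives a barrier of 34.5 kcal/mol in free energy (low modes after Grimme, 1 M) above the reactant at its lowest located minimum at ωB97M-V/def2-TZVP//B3LYP-D3(BJ)/def2-SVP in the gas phase.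

Now the level of theory. The calculations show that on this one geometry the barrier in electronic energy above the reactant at its lowest located minimum in the gas phase comes to 29.5 kcal/mol at B3LYP-D3(BJ)/def2-SVP, 36.6 kcal/mol at M06-2X/def2-SVP, 35.9 kcal/mol at ωB97M-V/def2-SVP, 36.1 kcal/mol at ωB97X-D/def2-SVP and 34.9 kcal/mol at ωB97M-V/def2-TZVP. Against the level of the geometry itself, going from B3LYP-D3(BJ)/def2-SVP to M06-2X/def2-SVP//B3LYP-D3(BJ)/def2-SVP, in electronic energy in the gas phase, raises the barrier by 7.1 kcal/mol. Likewise, going from B3LYP-D3(BJ)/def2-SVP to ωB97M-V/def2-SVP//B3LYP-D3(BJ)/def2-SVP, in electronic energy in the gas phase, raises the barrier by 6.4 kcal/mol, and going from B3LYP-D3(BJ)/def2-SVP to ωB97X-D/def2-SVP//B3LYP-D3(BJ)/def2-SVP, in electronic energy in the gas phase, raises the barrier by 6.6 kcal/mol.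

The medium closes the answer. The calculation finds that going from the gas phase to a conductor-like polarizable continuum model of toluene at B3LYP-D3(BJ)/def2-SVP, in electronic energy, moves the barrier by 0.4 kcal/mol, which counts as about the same, and that going from the gas phase to a conductor-like polarizable continuum model of acetonitrile at B3LYP-D3(BJ)/def2-SVP, in electronic energy, moves the barrier by 0.7 kcal/mol, which counts as about the same.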